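`O=C1CC[N+:5](=[CH2:6])[N-:1]1.CN(C)C(=O)[CH:9]=[CH2:2]>>CN(C)C(=O)[C@@H:9]1[CH2:6][N:5]2CCC(=O)[N:1]2[CH2:2]1`

`O=C1CC[N+:5](=[CH2:6])[N-:1]1.CC(C)O[CH:9]=[CH2:2]>>CC(C)O[C@@H:9]1[CH2:6][N:5]2CCC(=O)[N:1]2[CH2:2]1`

As drawn, from left to right, either reaction is a 1,3-dipolar cycloaddition of an azomethine imine to an alkene.

The dimethylcarbamoyl member and the isopropoxy member start from the same azomethine imine. This partner is a five-membered ring made of two nitrogens, a carbonyl carbon and two methylene carbons. The carbonyl carbon is bonded to the negatively charged N1, and the positively charged N5 carries the methylene carbon C6 outside the ring through a double bond. The other partner in each member is a terminal alkene with the double bond C9-C2, where C2 is the unsubstituted methylene end. In both reactions, two bonds form: C6-C9 and N1-C2. C6-N5 drops to a single bond, and C9-C2 drops to a single bond. The one group that is changed stands on C9. The dimethylcarbamoyl member has a dimethylcarbamoyl group, joined through its carbonyl carbon, and the isopropoxy member has an isopropoxy group, joined through its oxygen. C9 gains a new bond, which places the group directly on a reacting atom. Each product has two five-membered rings sharing a nitrogen-nitrogen bond. The new ring holds both nitrogens and three carbons, and the changed group stands on the middle one of those carbons.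

The energies at both levels rest on the geometries optimised at B3LYP-D3(BJ)/def2-SVP; a gap is called only where it is larger than 1.0 kcal/mol; the zero of both barriers is the separated molecules; electronic energy and the gas phase apply to every barrier here.

At M06-2X/def2-TZVP one finds a barrier of 3.8 kcal/mol for the dimethylcarbamoyl member and of 15.5 kcal/mol for the isopropoxy member, a gap of 11.7 kcal/mol with the dimethylcarbamoyl member as the lower.

At ωB97M-V/def2-TZVP, the dimethylcarbamoyl member has a barrier of 2.8 kcal/mol and the isopropoxy member one of 14.1 kcal/mol; between the two lies a gap of 11.3 kcal/mol, the dimethylcarbamoyl member being the lower.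

The dimethylcarbamoyl member's barrier moves by -1.0 kcal/mol from M06-2X/def2-TZVP to ωB97M-V/def2-TZVP, the isopropoxy member's by -1.4 kcal/mol; the gap between the two, counted as the isopropoxy member's barrier less the dimethylcarbamoyl member's, changes from +11.7 kcal/mol to +11.3 kcal/mol, by 0.4 kcal/mol.

Over 242 counted pairs, made of 267 reactions of this class, by size, the median move is 0.7 kcal/mol for a barrier and 0.2 kcal/mol for a gap, and eight gaps of ten move by 0.4 kcal/mol or less; of the 189 pairs with a called gap at M06-2X/def2-TZVP the order is the same at ωB97M-V/def2-TZVP for 182, the other way round for none and too close to call for 7; this pair is one of those counted.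

Should a further pair of this class come up, the gap at ωB97M-V/def2-TZVP is estimated as the gap at M06-2X/def2-TZVP, plus or minus 0.4 kcal/mol in eight cases of ten; a single barrier is another matter: its median move, 0.7 kcal/mol, is at least twice the gap's, 0.2 kcal/mol; these numbers are on the change of level alone, not on how true either level is.

The gap of this pair moves by 0.4 kcal/mol, which lies within the 0.4 kcal/mol that covers eight cases of ten; the pair's order holds: the dimethylcarbamoyl member has the lower barrier at M06-2X/def2-TZVP and at ωB97M-V/def2-TZVP.

How often such an estimate holds was counted on some computed cases of the class; for further cases it may hold less often.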